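`CC(=O)[N-:6]/[N+:5](C)=[N:7]/C.CC(=O)O[CH:1]=[CH2:9]`

The bonds to be made or unmade are N7-C1, N6-C9, N7-N5 and C1-C9, in the step `CC(=O)[N-:6]/[N+:5](C)=[N:7]/C.CC(=O)O[CH:1]=[CH2:9]>>CC(=O)O[C@H:1]1[N:7](C)[N:5](C)[N:6](C(C)=O)[CH2:9]1`.

The step drawn here, read from left to right, is a 1,3-dipolar cycloaddition of an azimine to an alkene.

What are the two molecules on the left? The azimine `CC(=O)[N-:6]/[N+:5](C)=[N:7]/C` is an open chain of three nitrogens. N6, at one end, carries an acetyl group and the formal negative charge. N5, in the middle, carries a methyl group and the formal positive charge. N7, at the other end, carries a methyl group and is joined to N5 by a double bond. The alkene `CC(=O)O[CH:1]=[CH2:9]` is vinyl acetate: C1 bears the acetoxy group and one hydrogen, and C9 is a methylene end.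

Which atoms pair up? N7-C1 forms at the carbon with the acetoxy group, and N6-C9 forms at the methylene end.

What becomes of the double bonds? N7-N5 drops to a single bond, and C1-C9 drops to a single bond. The formal charges on N6 and N5 are absent from the drawn product.

What stands on the right? There is one molecule, `CC(=O)O[C@H:1]1[N:7](C)[N:5](C)[N:6](C(C)=O)[CH2:9]1`, a neutral saturated ring of five atoms, three nitrogens and two carbons. It is drawn with a single configuration at the stereocentre C1.

Everything here is at B3LYP-D3(BJ)/def2-SVP in the gas phase, the geometries and harmonic frequencies too; the class is one in which two molecules become one; both reaction energies are taken between the separate, relaxed molecules of the two sides, the reactant side's energy being taken off the product side's; 298.15 K, every species an ideal gas at 1 atm. The electronic reaction energy of this step, -53.5 kcal/mol, becomes -34.0 kcal/mol in free energy: the correction amounts to +19.5 kcal/mol. By itself the entropy term is +15.9 kcal/mol: of two molecules' translation and rotation only one molecule's is left in the product; zero-point energy and thermal enthalpy make up the other +3.6 kcal/mol of the correction. Leaving the class aside and counting all 22,021 computed steps in which two molecules become one, none larger than 28 non-hydrogen atoms, the correction has a median of +18.1 kcal/mol, and four in five lie between +16.1 kcal/mol and +19.7 kcal/mol; so a step of no known class is estimated by its electronic reaction energy plus 18.1 kcal/mol, with 2.0 kcal/mol as the margin. That margin comes from the classes counted, most of them cycloadditions, and does not hold for every class: many steps that join two molecules add only about 15 kcal/mol. +19.0 kcal/mol is the median correction of 232 counted steps of this one class; four in five of them lie from +17.4 kcal/mol to +19.8 kcal/mol; this step's own correction lies inside that range. The reaction energy in free energy of a further step of this class is estimated by its electronic reaction energy plus 19.0 kcal/mol, the margin being 1.6 kcal/mol, that range's farthest reach from its median; the two margins come from how far the corrections scatter; the error of the level itself is in neither. For this step the count of molecules alone leads to -35.4 kcal/mol, the calculation to -34.0 kcal/mol: a gap of 1.4 kcal/mol, inside the count's margin of 2.0 kcal/mol. The class's rule on this step: -53.5 kcal/mol plus 19.0 kcal/mol gives -34.5 kcal/mol, 0.5 kcal/mol from the computed -34.0 kcal/mol, inside the class's margin of 1.6 kcal/mol; here the class's rule comes nearer.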